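Question: which bonds change in the step `C[S:7]C(F)(F)F.O=[N+]([O-])c1cccc([C:6](=[O:9])[O:2][OH:4])c1>>C[S@@:7](C(F)(F)F)=[O:4].O=[N+]([O-])c1cccc([C:6]([OH:9])=[O:2])c1`, and what does the calculation give for its barrier?

As drawn, from left to right, this step is an oxidation of a sulfide or thiophene at sulfur by a peracid. S7-O4 and H4-O9 have to be made, and O4-H4 and O4-O2 have to be broken. In the same step, O2-C6 rises to a double bond and C6-O9 drops to a single bond.

The sulfur partner is `C[S:7]C(F)(F)F`, an open-chain sulfide. S7 carries two single bonds, one to a methyl group and one to a trifluoromethyl group, and it bears no oxygen. The oxidant is `[O:9]=[C:6]([O:2][OH:4])c1cccc([N+](=O)[O-])c1`. Its benzene ring of six carbon atoms carries a nitro group and, meta to it, the peracid group. In the peracid group, C6 is bonded to the ring, doubly bonded to O9 and singly bonded to O2. O2 is bonded to O4, and O4 bears H4, so O4 is the outer oxygen of the peroxide link. The nitro group, the benzene ring and the two carbon groups on S7 keep all their bonds.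

The new sulfur-oxygen bond gives the sulfoxide `C[S@:7](=[O:4])C(F)(F)F`, drawn with S7 doubly bonded to O4 and with S7 as a stereocentre of one stated configuration. The other product is the carboxylic acid `[O:2]=[C:6]([OH:9])c1cccc([N+](=O)[O-])c1`: its carbonyl oxygen is O2, and its hydroxyl oxygen is O9, which now bears the former H4.

Counted from the separated molecules: electronic energies, gas phase, geometries from B3LYP-D3(BJ)/def2-SVP throughout. This step's barrier is 9.9 kcal/mol at B3LYP-D3(BJ)/def2-SVP and 19.9 kcal/mol at ωB97M-V/def2-TZVP: it moves by +10.0 kcal/mol. For that change the class's median is +10.6 kcal/mol over 56 steps computed alike; eight of ten lie between +9.7 kcal/mol and +12.2 kcal/mol; this step lies inside that span. The barrier at B3LYP-D3(BJ)/def2-SVP with the class's median added came within 1.6 kcal/mol of the barrier at ωB97M-V/def2-TZVP in eight of ten or more of these steps: allow for as much on a next step of the class. This step's own sum, 20.5 kcal/mol, misses its barrier at ωB97M-V/def2-TZVP by 0.6 kcal/mol: within the allowance.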